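The bonds to reckon with in `COC(C[C:1]#[CH:7])OC.C1CO[BH:8]O1>>COC(C/[CH:1]=[CH:7]/[B:8]1OCCO1)OC` are C7-B8 and C1-H8, which form, and B8-H8, which breaks. The step drawn here, read from left to right, is a hydroboration of an alkyne by a free monomeric borane, boron and hydrogen adding to one side over four centres. The alkyne `[CH:7]#[C:1]CC(OC)OC` has its triple bond at the end of a chain: C7 carries one hydrogen, and C1 carries a methylene carbon, which leads on to a carbon bearing two methoxy groups and one hydrogen. The borane `[BH:8]1OCCO1` is a ring of five atoms: boron, two oxygens and two methylene carbons. Its boron, B8, has the two ring oxygens as neighbours and carries H8 as its third substituent. In the product `COC(C/[CH:1]=[CH:7]/[B:8]1OCCO1)OC`, C7 bears B8 and one hydrogen, C1 bears the former H8 and the methylene carbon, and C7-C1, triple in the alkyne, is drawn as a double bond with the boron ring and the chain on opposite sides of it. The geometries come from B3LYP-D3(BJ)/def2-SVP; the barriers, electronic energies in the gas phase, count from the separated molecules. Between B3LYP/def2-SVP and B3LYP-D3(BJ)/def2-SVP this step's barrier moves by -5.1 kcal/mol: from 36.6 kcal/mol to 31.5 kcal/mol. In its class 126 steps are computed alike, median move -6.3 kcal/mol; eight of ten moves range from -8.4 kcal/mol to -5.3 kcal/mol: this step lies over the upper end of that span. For a next step computed alike expect the barrier at B3LYP-D3(BJ)/def2-SVP within 2.1 kcal/mol of its barrier at B3LYP/def2-SVP plus the class's median: of the steps counted, eight of ten or more bear that out. The bare distance between this step's two barriers is 5.1 kcal/mol; once the median is added the distance is 1.2 kcal/mol (the sum: 30.3 kcal/mol): within the allowance; the allowance is the longer of the span's two sides from the median, so a step beyond the end nearer the median can still lie within the allowance. This step is not among the 126 steps counted.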